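Two new bonds have to be made in `CO[c:5]1[cH:4][cH:6]o[cH:3]1.C/[N:9]=[CH:2]/C1OCCO1>>CO[C:5]1=[CH:4][C@H:6]2O[C@@H:3]1[C@@H:2](C1OCCO1)[N:9]2C`: C3-C2 and C6-N9. The same drawing shows what else has to change. C2-N9 drops to a single bond. In the five-membered ring, C3-C5 and C4-C6 drop to single bonds, and C5-C4 rises to a double bond. The ring oxygen stays bonded to C3 and C6, the methoxy group stays on C5, and the methyl group stays on N9. The step drawn here, read from left to right, is a hetero-Diels-Alder reaction of a diene with a heterodienophile. At the transition state the reacting atoms form a ring of six atoms, and the shape is endo.

What does a careful reader have to ask of the word barrier? How high does the saddle point stand, and above what? Does that height stay put when the kind of energy changes? Which terms move it, and in which direction? Any number needs its convention named. Here, the level is ωB97M-V/def2-TZVP//B3LYP-D3(BJ)/def2-SVP in the gas phase, the energies are given in electronic energy and a barrier is counted from the separated molecules, unless something else is named.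

On that footing the calculation finds a 21.4 kcal/mol barrier at ωB97M-V/def2-TZVP//B3LYP-D3(BJ)/def2-SVP in the gas phase, in electronic energy, above the separated molecules. Is that everything the molecules have to pay? Vibration has to be asked about next. Zero-point energy is the energy of vibration that a molecule retains in its lowest vibrational state. With this term included, the step has a 23.3 kcal/mol barrier at ωB97M-V/def2-TZVP//B3LYP-D3(BJ)/def2-SVP in the gas phase, in electronic energy with zero-point energy, above the separated molecules. Read as a shift, going from electronic energy to electronic energy with zero-point energy at B3LYP-D3(BJ)/def2-SVP in the gas phase raises the barrier, counted from the separated molecules, by 1.9 kcal/mol.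

What has to be known about heat? In enthalpy, the step shows a 22.4 kcal/mol barrier at ωB97M-V/def2-TZVP//B3LYP-D3(BJ)/def2-SVP in the gas phase, in enthalpy, above the separated molecules. Going from electronic energy to enthalpy at B3LYP-D3(BJ)/def2-SVP in the gas phase moves the barrier, counted from the separated molecules, by 1.0 kcal/mol: the two values count as about the same.

The next question concerns free energy. The harmonic treatment gives a 38.3 kcal/mol barrier at ωB97M-V/def2-TZVP//B3LYP-D3(BJ)/def2-SVP in the gas phase, in free energy (harmonic, 1 atm), above the separated molecules. Going from electronic energy to free energy (harmonic, 1 atm) at B3LYP-D3(BJ)/def2-SVP in the gas phase raises the barrier, counted from the separated molecules, by 16.9 kcal/mol.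

Two choices inside free energy remain open: how the low modes are treated, and which standard state applies. Does the handling of low modes move the answer? The calculation arrives at a 38.1 kcal/mol barrier at ωB97M-V/def2-TZVP//B3LYP-D3(BJ)/def2-SVP in the gas phase, in free energy (low modes after Grimme, 1 atm), above the separated molecules. As a shift, going from electronic energy to free energy (low modes after Grimme, 1 atm) at B3LYP-D3(BJ)/def2-SVP in the gas phase raises the barrier, counted from the separated molecules, by 16.7 kcal/mol.

And the standard state? The harmonic treatment now yields a 36.4 kcal/mol barrier at ωB97M-V/def2-TZVP//B3LYP-D3(BJ)/def2-SVP in the gas phase, in free energy (harmonic, 1 M), above the separated molecules. With low modes after Grimme, the figure is a 36.2 kcal/mol barrier at ωB97M-V/def2-TZVP//B3LYP-D3(BJ)/def2-SVP in the gas phase, in free energy (low modes after Grimme, 1 M), above the separated molecules.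

Where does the step lead, once the saddle point is passed? The path ends with a -2.9 kcal/mol reaction energy at B3LYP-D3(BJ)/def2-SVP in the gas phase, in electronic energy, between the minima at the two ends of the path. The step also has a -8.5 kcal/mol reaction energy at ωB97M-V/def2-TZVP//B3LYP-D3(BJ)/def2-SVP in the gas phase, in electronic energy, between the minima at the two ends of the path.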